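How high is the barrier for this dioxazolone to come apart, and how much does that number depend on the calculation behind it?

Begin with the groups on the reacting atoms in the reaction as drawn: `O=[c:4]1[o:8][n:9][c:5](-[c:6]2ccc(-c3ccco3)cc2)[o:2]1>>O=[C:4]=[O:8].c1coc(-c2cc[c:6]([N:9]=[C:5]=[O:2])cc2)c1`. The step drawn here, read from left to right, is a loss of carbon dioxide from a dioxazolone to an isocyanate (the Lossen type).

The reactant is a five-membered ring of C4, O8, N9, C5 and O2. C4 carries a carbonyl oxygen outside the ring and is bonded to both ring oxygens, O8 and O2. C5 lies between O2 and N9 and bears an aryl group through C6. That aryl group is a benzene ring, and at the position opposite C6 it carries a furan ring, bonded through the carbon next to the furan oxygen. N9 has just two neighbours, O8 and C5, and bears no substituent of its own. The furan ring and the remaining atoms of the benzene ring stand outside the list of changing bonds.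

Now the changes between these labelled atoms. Three bonds break: N9-O8, C4-O2 and C6-C5. The first two of these open the ring at two places, and C4 leaves with O8 and its carbonyl oxygen as carbon dioxide, in which O8-C4 rises to a double bond. One bond forms: C6-N9, the new bond that puts the aryl group on N9. C5-O2 rises to a double bond, and C5 now bears just N9 and O2, with no carbon substituent.

Gas phase, electronic energies, barriers from the reactant at its lowest located minimum; the geometries come from B3LYP-D3(BJ)/def2-SVP. This step's barrier is 49.8 kcal/mol at M06-2X/def2-TZVP and 45.2 kcal/mol at ωB97M-V/def2-TZVP: it moves by -4.6 kcal/mol. The class's own record, 132 steps computed alike: a median move of -4.2 kcal/mol, eight of ten from -4.8 kcal/mol to -3.6 kcal/mol: this step lies inside that span. What to allow for on a next step of this class computed alike: 0.6 kcal/mol around the barrier at M06-2X/def2-TZVP with the class's median added, as in eight of ten or more of these steps. On this step itself 49.8 kcal/mol with the median added gives 45.6 kcal/mol, 0.4 kcal/mol from the 45.2 kcal/mol at ωB97M-V/def2-TZVP: within that allowance.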